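Which bonds have to be made and broken in `C=C(O)[O:4][CH2:9]N.C[CH3:3]>>C=C(O)[OH:4].C[CH2:3][CH2:9]N`, and what separates the barrier of this step between two kinds of calculation? A carbon-carbon bond forms, a hydrogen-oxygen bond forms, a carbon-hydrogen bond breaks and a carbon-oxygen bond breaks: this pattern the step shares with the other members of its class, steps that start from two molecules, all from a public data set, all recomputed alike. Of a structure only the changing bonds, and which of them have an atom in common, decide on membership; 10 non-hydrogen atoms is the largest member's size. The bonds to be made are C9-C3 and O4-H3; the bonds to be broken are C3-H3 and C9-O4. One reactant, `C=C(O)[O:4][CH2:9]N`, has O4 between two carbons: on one side C9, a methylene carbon that also carries an amino group, and on the other an alkene carbon that also carries a hydroxyl group and is doubly bonded to a terminal methylene. The other reactant, `C[CH3:3]`, is ethane, with C3 as one of its two carbons and H3 as one of the hydrogens on C3. Both reacting carbons are saturated, and neither molecule has a formal charge. At the saddle point C9, O4, H3 and C3 make up a ring of four atoms. Two molecules result: in `C=C(O)[OH:4]` O4 now bears the former H3, as a new hydroxyl group on the alkene carbon, and in `C[CH2:3][CH2:9]N` C3 now bears C9, in a chain of three carbons with the amino group at its end. The geometries come from B3LYP-D3(BJ)/def2-SVP; the barriers, electronic energies in the gas phase, count from the separated molecules. At M06-2X/def2-TZVP this step's barrier is 67.6 kcal/mol, at ωB97M-V/def2-TZVP 66.5 kcal/mol: a move by -1.1 kcal/mol. The 72 steps of its class computed alike show -0.8 kcal/mol in the median for that change, eight of ten between -1.4 kcal/mol and -0.3 kcal/mol: this step lies inside that span. Take the barrier at M06-2X/def2-TZVP of a next step computed alike and add the median of its class; the barrier at ωB97M-V/def2-TZVP should lie within 0.6 kcal/mol of that: it held in eight of ten or more of these steps. If nothing is added, this step's barrier at M06-2X/def2-TZVP is 1.1 kcal/mol off the one at ωB97M-V/def2-TZVP; the class's median added gives a sum of 66.8 kcal/mol, 0.3 kcal/mol away: within the allowance. This step belongs to the 72 steps counted.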